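`CC[CH:3]=[N+:8]=[N-:6].CC(C)[C:4]#[CH:9]`

One group changes, and nothing else: C3 carries an ethyl group in one member and a hydrogen in the other. The ethyl member starts from `CCC=[N+]=[N-]`, the hydrogen member from `C=[N+]=[N-]`, and both meet the same partner, `C#CC(C)C`. I write out the ethyl reaction: `CC[CH:3]=[N+:8]=[N-:6].CC(C)[C:4]#[CH:9]>>CC[C@H:3]1[N:8]=[N:6][CH:9]=[C:4]1C(C)C`. Now I read it. C3 bonds to C4, and N6 bonds to C9. Two bonds form. In the product, C3 is bonded to N8 and C4, N8 to N6, N6 to C9, and C9 to C4, so a ring of five atoms closes. C3-N8 drops to a single bond. The triple bond C4-C9 ends up double in the ring, with the isopropyl group still on C4.

Where is the change? The ethyl group sits directly on C3, and C3 is one end of a new bond. That is settled. Three questions stay open. What happens to the barrier? What happens to C3-C4, the new bond at the changed atom? What happens to N6-C9, the other new bond?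

I take the barrier now, and I need a convention for it. Unless something else is named, an energy here is an electronic energy at ωB97M-V/def2-TZVP on geometries from B3LYP-D3(BJ)/def2-SVP in the gas phase and a barrier is counted from the separated molecules. On that footing, from the hydrogen member to the ethyl member the barrier in electronic energy above the separated molecules at ωB97M-V/def2-TZVP//B3LYP-D3(BJ)/def2-SVP in the gas phase goes down by 2.5 kcal/mol, from 18.3 kcal/mol to 15.8 kcal/mol.

Next I go to the two transition states. By bond order is meant the Wiberg bond order in the IAO basis, at B3LYP-D3(BJ)/def2-SVP. I want the lengths of both new bonds. The optimised structures have C3-C4 at 2.24 Å and N6-C9 at 2.33 Å at the transition state of the hydrogen member, and C3-C4 at 2.29 Å and N6-C9 at 2.31 Å at the transition state of the ethyl member. I look at C3-C4 on its own. C3-C4 at the transition state of the hydrogen member, 2.24 Å, is shorter than that bond at the transition state of the ethyl member, 2.29 Å.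

Now N6-C9, and how far each new bond has come. The two members are about the same in the N6-C9 distance, the share of its change in bond order that C3-C4 has made and the share of its change in bond order that N6-C9 has made, all at the transition state.

Where on the path do these saddle points stand? The transition state is early in both members.

Where does the step end? I compare the two products with their starting molecules. The reaction energy in electronic energy between the separate, relaxed molecules of the two sides at ωB97M-V/def2-TZVP//B3LYP-D3(BJ)/def2-SVP in the gas phase for the ethyl member, -59.1 kcal/mol, is lower than that for the hydrogen member, -56.0 kcal/mol.

One last look at the barrier, this time from the energies of the geometry calculation itself. The barrier in electronic energy above the separated molecules at B3LYP-D3(BJ)/def2-SVP in the gas phase for the ethyl member, 12.3 kcal/mol, is lower than that for the hydrogen member, 14.9 kcal/mol.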